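On the left of `C[Si](C)(C)C[C:7]([N-:2][N+:6]#[C:9]C)=[O:1]>>C[Si](C)(C)C[c:7]1[n:2][n:6][c:9](C)[o:1]1`, C7 carries a methylene group, and that methylene carries a silicon atom with three methyl groups; C9, at the other end of the reacting chain, carries one methyl group. The step drawn here, read from left to right, is a ring closure of an N-acyl nitrile imine to a 1,3,4-oxadiazole.

The reactant is an open chain, and its reacting part runs O1, C7, N2, N6, C9 in that sequence. C7 is a carbonyl carbon: it is double-bonded to O1 and single-bonded to N2. N2 holds a formal negative charge and N6 a formal positive charge. N6 is triple-bonded to C9, and the methyl group is the one other neighbour of C9. O1 and C9 are the two ends of this five-atom chain.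

The step joins those two ends: C9-O1 forms, and no bond breaks. Three drawn bonds of the chain change their order with it. C7-O1 drops to a single bond. N2-C7 rises to a double bond. C9-N6 drops from triple to double. The bonds to the methylene and to the methyl group are untouched.

The product is a neutral five-membered ring made of O1, C7, N2, N6 and C9, with no formal charges left. In it O1 is bonded to both ring carbons, C7 bears the methylene with its silicon group, and C9 bears the methyl group.

Both barriers are electronic energies in the gas phase, counted from the reactant at its lowest located minimum, on geometries from B3LYP-D3(BJ)/def2-SVP. At B3LYP-D3(BJ)/def2-SVP this step's barrier is 6.5 kcal/mol, at B3LYP-D3(BJ)/def2-TZVP 5.9 kcal/mol: a move by -0.6 kcal/mol. The class's own record, 97 steps computed alike: a median move of -0.2 kcal/mol, eight of ten from -0.9 kcal/mol to -0.1 kcal/mol: this step lies inside that span. The class's median move, -0.2 kcal/mol, is small: what counts on a next step of this class computed alike is the allowance: the barrier at B3LYP-D3(BJ)/def2-SVP with the median added came within 0.7 kcal/mol of the barrier at B3LYP-D3(BJ)/def2-TZVP in eight of ten or more of these steps. On this step itself 6.5 kcal/mol with the median added gives 6.3 kcal/mol, 0.4 kcal/mol from the 5.9 kcal/mol at B3LYP-D3(BJ)/def2-TZVP: within that allowance; taken as it is, the barrier at B3LYP-D3(BJ)/def2-SVP misses that at B3LYP-D3(BJ)/def2-TZVP by 0.6 kcal/mol; this step is itself among the 97 steps counted.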